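Let us look at what stands on the board. The reactant `COc1ccccc1[C@:4]1(C)[CH2:1][C:7](=O)[O:5]1` holds a four-membered ring with a carbonyl group in it. C4 bears a methyl group and an ortho-methoxyphenyl ring, and it is bonded to the ring methylene C1 and to the ring oxygen O5. C7 is the carbonyl carbon, joined to C1 on one side and to O5 on the other. The products we have to reach are the ketone `COc1ccccc1[C:4](C)=[O:5]` and ketene, `[CH2:1]=[C:7]=O`. Now we can mark the changes on the drawing. C1-C4 breaks and O5-C7 breaks, and these two bonds lie across the ring from each other. C4-O5 rises to a double bond, the carbonyl group of the ketone, and C1-C7 rises to a double bond in the ketene.

What would somebody expect who has only this drawing in front of them? The forecaster reasoned that the fragmentation would pass through a single transition state with considerable polar character. The forecaster reasoned that the methoxy-bearing aryl ring should stabilise positive charge building at C4. It concluded that C1-C4 should stretch first and furthest, and that O5-C7 would lag until C1-C7 had acquired ketene character. The forecaster reasoned that bond breaking and double-bond formation would go hand in hand, so the transition state should be central. The forecaster expected one stage through a single saddle with no intermediate in between. The forecaster argued that the barrier should be set by the price of breaking a carbon-carbon bond and a carbon-oxygen bond while building only double bonds.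

So what do we want from the path? How high is it, where is its top, how do the two breaking bonds relate, and how many stages are there? Before we walk along it, we agree on our terms: the level is B3LYP-D3(BJ)/def2-SVP in the gas phase and the energies are given in electronic energy, unless something else is named; a barrier is counted from the minimum at the reactant end of the path. For the bonds we need one more convention: the bond orders are of Wiberg's kind, in the IAO basis and the charges are IAO charges.

Our eyes go to the two breaking bonds. At 4% of the stretch of the path in which the bonds change the electronic energy at B3LYP-D3(BJ)/def2-SVP in the gas phase is 19.2 kcal/mol above the minimum at the reactant end of the path, with C1-C4 at 1.68 Å (bond order 0.91), O5-C7 at 1.39 Å (0.98).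

The next place to look is the summit of the profile. Where along the stretch does it stand? The transition state comes at 55% of the stretch of the path in which the bonds change. The climb to that point comes out as a barrier in electronic energy above the minimum at the reactant end of the path at B3LYP-D3(BJ)/def2-SVP in the gas phase that comes to 48.7 kcal/mol. Beside it we write a barrier in electronic energy above the minimum at the reactant end of the path at ωB97M-V/def2-TZVP//B3LYP-D3(BJ)/def2-SVP in the gas phase that comes to 55.6 kcal/mol. For the height, the blind forecast of 35.0 kcal/mol for the barrier in electronic energy above the minimum at the reactant end of the path at B3LYP-D3(BJ)/def2-SVP in the gas phase lies 13.7 kcal/mol under the calculated value. The blind forecast that the transition state would be central holds: judged by how far the bond changes have come, the transition state is central.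

Now we step over to the far side of the summit and read the same two bonds again. At 77% of the stretch of the path in which the bonds change the electronic energy at B3LYP-D3(BJ)/def2-SVP in the gas phase is 43.1 kcal/mol above the minimum at the reactant end of the path, with C1-C4 at 2.62 Å (bond order 0.07), O5-C7 at 1.85 Å (0.31).

How do the two breaking bonds relate to each other along the way: do they change at once, or one after the other? C1-C4 is half changed at 42% of the stretch of the path in which the bonds change, and O5-C7 is half changed at 64% of that stretch. C1-C4 is further along than O5-C7 at the transition state. On the sequence, the blind forecast that C1-C4 would change before O5-C7 along the path has the numbers leaning in its favour: they put C1-C4 ahead, though not by enough on every measure for a firm call. That leaves the shape of the whole profile: the forecast that the path would run in one stage holds: the path runs in one stage.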